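Two groups sit at the reacting atoms in the drawn reaction, a benzyl group on the azide and a methyl group on the alkene: `c1ccc(C[N:1]=[N+:9]=[N-:6])cc1.C[C:3]1=[CH:2]C1>>C[C@@:3]12C[C@@H:2]1[N:1](Cc1ccccc1)[N:9]=[N:6]2`. The step drawn here, read from left to right, is a 1,3-dipolar cycloaddition of an azide to an alkene. The azide partner is benzyl azide, a chain of three nitrogens. N1 carries the benzyl group through its methylene carbon, N9 stands in the middle of the chain with a formal positive charge, and N6 is the open end of the chain with a formal negative charge. The N1-N9 and N6-N9 bonds are both drawn double. The alkene partner is a methylcyclopropene. Its double bond, C2-C3, lies inside a three-membered ring whose third member is an unlabelled methylene carbon. C3 carries the methyl group and C2 carries one hydrogen, so the two alkene carbons are different. The pairing as drawn puts the benzyl-bearing nitrogen on the carbon with the hydrogen, and the open end of the azide on the carbon with the methyl group. Two bonds form in the same step: N1-C2 and N6-C3. N1-N9 drops to a single bond, and C2-C3 drops to a single bond. N6-N9 is drawn double on both sides of the arrow. New in the product is a five-membered ring of N1, N9, N6, C3 and C2, and this ring shares C2-C3 with the three-membered ring. The formal charges of the azide are gone from the drawn product. N1 now bears the benzyl group, N9 and C2, while C3 bears the methyl group, the ring methylene carbon, C2 and N6. Both C2 and C3 are drawn as stereocentres. Gas phase, electronic energies, barriers from the separated molecules; the geometries come from B3LYP-D3(BJ)/def2-SVP. The barrier of this step: 9.0 kcal/mol at B3LYP-D3(BJ)/def2-SVP; 14.4 kcal/mol at ωB97M-V/def2-TZVP; the move, +5.4 kcal/mol. That move has a median of +6.3 kcal/mol in its class (443 steps computed alike) and runs from +5.4 kcal/mol to +7.2 kcal/mol in eight of ten: this step lies at the lower edge of that span. A next step of this class computed alike: its barrier at B3LYP-D3(BJ)/def2-SVP plus the class's median, give or take 0.9 kcal/mol, is what to expect at ωB97M-V/def2-TZVP: it held in eight of ten or more of these steps. For this step too the sum came within the allowance: 15.3 kcal/mol, 0.9 kcal/mol from its barrier at ωB97M-V/def2-TZVP.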